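Look at the two molecules before anything else. In `C=C[C:3]#[N+:9][O-:6]` the carbon C3 carries a vinyl group on one side and is triply bonded to N9 on the other; N9 bears the formal positive charge and O6, at the end of the chain, the formal negative one. In `C/[CH:2]=[CH:7]/C=O` the double bond C2-C7 has a methyl group on C2 and an aldehyde group on C7, and the two groups stand trans to each other.

What has to happen to reach `C=C[C:3]1=[N:9][O:6][C@@H:7](C=O)[C@@H:2]1C`? Read the labels across. C3-C2 forms and O6-C7 forms, so the carbon end of the three-atom unit goes to the methyl-bearing carbon and the oxygen end goes to the carbon next to the aldehyde. C3-N9 drops to a double bond, and C2-C7 drops to a single bond. The formal charges on N9 and O6 are gone in the product, and the methyl and aldehyde groups now sit on neighbouring ring carbons.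

Which atoms take part at the saddle point? C3, N9, O6, C7 and C2, and there the reacting atoms form a ring of five; at this saddle point the aldehyde's carbonyl group is s-cis to the reacting double bond C2-C7. The saddle point and the minima on both sides were optimised at B3LYP-D3(BJ)/def2-SVP, and every other level you will hear about is a single point on those structures.

Now you need an energy, and an energy needs a convention. Here it is: energies are given in electronic energy at B3LYP-D3(BJ)/def2-SVP in the gas phase, unless something else is named, and a barrier is counted from the separated molecules.

How high is the barrier, and what does each level say about it? In the calculation, on the geometries optimised at B3LYP-D3(BJ)/def2-SVP, the saddle point's and those of the minima on both sides, the barrier in electronic energy above the separated molecules in the gas phase comes to 9.0 kcal/mol at B3LYP-D3(BJ)/def2-SVP, 12.4 kcal/mol at PBE0-D3(BJ)/def2-TZVP and 15.0 kcal/mol at ωB97X-D/6-311+G(d,p).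

Take the levels one at a time against the level of the geometries. What is the shift for the second level? Here, going from B3LYP-D3(BJ)/def2-SVP to PBE0-D3(BJ)/def2-TZVP//B3LYP-D3(BJ)/def2-SVP, in electronic energy in the gas phase, raises the barrier, counted from the separated molecules, by 3.4 kcal/mol. And for the third level? There, going from B3LYP-D3(BJ)/def2-SVP to ωB97X-D/6-311+G(d,p)//B3LYP-D3(BJ)/def2-SVP, in electronic energy in the gas phase, raises the barrier, counted from the separated molecules, by 5.9 kcal/mol.

What about the other side of the step, the product? At the geometry's own level the computed result is a reaction energy in electronic energy between the separate, relaxed molecules of the two sides at B3LYP-D3(BJ)/def2-SVP in the gas phase that comes to -37.7 kcal/mol. The second level yields a reaction energy in electronic energy between the separate, relaxed molecules of the two sides at PBE0-D3(BJ)/def2-TZVP//B3LYP-D3(BJ)/def2-SVP in the gas phase that comes to -41.4 kcal/mol. For the third, the single points give a reaction energy in electronic energy between the separate, relaxed molecules of the two sides at ωB97X-D/6-311+G(d,p)//B3LYP-D3(BJ)/def2-SVP in the gas phase that comes to -42.1 kcal/mol.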